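We begin with what the forecaster had in front of it: the structures, the bonds that change, the level and the medium. It saw no number of the calculation. Any energy and any distance at the saddle point lay outside its view. We put the step on the board: `C[SiH:6](C)[O:1]/[CH:9]=[CH:7]\[C:4](c1ccc(Br)cc1)=[O:2]>>C[SiH:6](C)[O:2]/[C:4](c1ccc(Br)cc1)=[CH:7]\[CH:9]=[O:1]`

The step drawn here, read from left to right, is a 1,5-shift of a silyl group between the two oxygens of a silyl enol ether of a 1,3-dicarbonyl compound.

Let us read the drawing slowly. On the left, silicon stands on O1 and carries two methyl groups and a hydrogen. From O1 the chain runs through C9 and C7 to C4, which bears the bromophenyl ring and the carbonyl oxygen O2. On the right, the same silicon stands on O2. So O1-Si6 breaks and O2-Si6 forms. Along the chain, C4-C7 rises to a double bond and C7-C9 drops to a single bond. At the two ends, C9-O1 rises to a double bond and O2-C4 drops to a single bond.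

The forecaster reasoned that the cis double bond between C9 and C7 would keep both oxygens within reach of silicon. The forecaster pictured a five-coordinate silicon at the transition state, with O1 and O2 mistakenly placed in the two apical positions, though the short chain between them can span only neighbouring positions. On that picture, it argued that the two methyl groups and the hydrogen would leave those apical sites open. It also reasoned that negative charge on the oxygens should spread over the conjugated chain. The forecaster inferred its barrier from these two points. The forecaster judged the reactant slightly the more stable and the step mildly uphill. Such a transfer should have a nearly symmetric transition state. Both silicon-oxygen distances were expected to be stretched, with O2-Si6 a touch shorter than O1-Si6. The forecaster concluded that the transition state would be central.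

We turn to the calculation and fix the convention: barriers are counted from the minimum at the reactant end of the path; unless something else is named they are given in electronic energy, in the gas phase, at M06-2X/def2-TZVP//B3LYP-D3(BJ)/def2-SVP. For the step as a whole we have a reaction energy in electronic energy between the minima at the two ends of the path at M06-2X/def2-TZVP//B3LYP-D3(BJ)/def2-SVP in the gas phase that comes to 0.5 kcal/mol. The height of the step comes out as a barrier in electronic energy above the minimum at the reactant end of the path at M06-2X/def2-TZVP//B3LYP-D3(BJ)/def2-SVP in the gas phase that comes to 8.8 kcal/mol. The blind forecast of 18.0 kcal/mol for the barrier in electronic energy above the minimum at the reactant end of the path at M06-2X/def2-TZVP//B3LYP-D3(BJ)/def2-SVP in the gas phase came out 9.2 kcal/mol too high.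

Next we take the two silicon-oxygen distances, one at a time. On the left of the board we start from O1-Si6 at 1.72 Å at the reactant end of the path, and the optimised structure has O1-Si6 at 1.92 Å at the transition state. The forecast of 1.98 Å for O1-Si6 came out 0.06 Å too long, which counts as a hit. On the right of the board we write O2-Si6 at 1.72 Å at the product end of the path, and the saddle point of the calculation has O2-Si6 at 1.94 Å at the transition state. The forecast of 1.95 Å for O2-Si6 came out 0.01 Å too long, which counts as a hit. O2-Si6 at the transition state, 1.94 Å, and O1-Si6, 1.92 Å, are about the same.

We now ask how far the bonds have come, and for that we need one more convention: bond orders are Wiberg bond orders in the IAO basis and charges are IAO charges, at B3LYP-D3(BJ)/def2-SVP. The silicon sits between an O2-Si6 bond order of 0.45 at the transition state and an O1-Si6 bond order of 0.46. In the carbon chain we find a C4-C7 bond order of 1.30 and a C7-C9 bond order of 1.41. The two carbon-oxygen bonds show a C9-O1 bond order of 1.42 and an O2-C4 bond order of 1.39. O2-Si6 has made 61% of its change in bond order, and O1-Si6 has made 36% of its change in bond order. For the pair, the two forming and breaking bonds have made 49% of their change in bond order on average. The blind forecast that the transition state would be central holds: this is a central transition state.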